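On the board we have `CC(C)(C)C[C:5]#[CH:1]` and `C[S:7][OH:6]`. The bond that has to break is O6-H6, and two new bonds have to form: S7 needs a bond to carbon, and H6 needs a bond to carbon as well. The only carbons on offer are the two ends of the triple bond, C1 and C5. C1 is the terminal carbon and carries one hydrogen; C5 carries the neopentyl group. That is all the choice there is, and it gives us a fork with two branches.

One branch we call path one: `CC(C)(C)C[C:5]#[CH:1].C[S:7][OH:6]>>CC(C)(C)C/[CH:5]=[CH:1]/[S@:7](C)=[O:6]`. Here C1-S7 forms and C5-H6 forms, and O6-H6 breaks in the same step. The other branch is path two: `CC(C)(C)C[C:5]#[CH:1].C[S:7][OH:6]>>CC(C)(C)C[C:5](=[CH2:1])[S@:7](C)=[O:6]`. Here C5-S7 forms and C1-H6 forms, and again O6-H6 breaks in the same step. The starting molecules are the same and the broken bond is the same, while the two new bonds swap their carbons.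

Let us look at where each branch ends. Path one arrives at `C[S@:7](=[O:6])/[CH:1]=[CH:5]/CC(C)(C)C`, with sulfur on the terminal carbon and the former H6 on C5. Path two arrives at `[CH2:1]=[C:5](CC(C)(C)C)[S@:7](C)=[O:6]`, with sulfur on C5 and a methylene end at C1, where H6 has joined the hydrogen already there. In both products C1-C5 is drawn as a double bond, where the reactant has a triple bond, and O6-S7 is drawn as a double bond, where the reactant has a single bond.

What is open at this point? Does either product side lie lower in energy? How high is each saddle point above the two separated molecules? By how much do the two differ? And once we have the saddle points, what in them differs?

Now we need energies, and here the level is ωB97M-V/def2-TZVP//B3LYP-D3(BJ)/def2-SVP in the gas phase, energies are told in electronic energy and a barrier is measured from the separated molecules, save where something else is named. For the two product sides, the reaction energy in electronic energy between the separate, relaxed molecules of the two sides at ωB97M-V/def2-TZVP//B3LYP-D3(BJ)/def2-SVP in the gas phase on the sulfur at less substituted carbon path, -29.6 kcal/mol, and that on the sulfur at more substituted carbon path, -29.5 kcal/mol, are about the same. We leave that standing and go to the transition states.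

To describe them we use charges, and charges are IAO charges and bond orders are Wiberg bond orders in the IAO basis, at B3LYP-D3(BJ)/def2-SVP. On path one, C5 is the carbon taking H6 and C1 is the carbon taking S7. There the calculation shows C5 with a charge of -0.17 e at the transition state of the sulfur at less substituted carbon path, C1 with a charge of -0.24 e and S7 with a charge of 0.64 e. On path two the carbons exchange roles: C1 takes H6 and C5 takes S7. The optimised structure has C1 with a charge of -0.37 e at the transition state of the sulfur at more substituted carbon path, C5 with a charge of -0.01 e and S7 with a charge of 0.61 e.

How high do these two saddle points stand? In the calculation, going from the sulfur at less substituted carbon path to the sulfur at more substituted carbon path lowers the barrier in electronic energy above the separated molecules at ωB97M-V/def2-TZVP//B3LYP-D3(BJ)/def2-SVP in the gas phase by 2.6 kcal/mol, from 16.2 kcal/mol to 13.6 kcal/mol. On that gap, the sulfur at more substituted carbon path is favoured over the sulfur at less substituted carbon path, of the paths computed.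

What sets the two transition states apart, then? We go one question at a time. Does either one sit elsewhere along its path? The transition state is central in both paths. What charge does the sulfur atom carry on each? The charge on S7 at the transition state of the sulfur at less substituted carbon path, 0.64 e, is more positive than that at the transition state of the sulfur at more substituted carbon path, 0.61 e. And what about the hydrogen in transit, between O6 and its new carbon? For that transfer, O6-H6 and C5-H6 are about equally far along at the transition state of the sulfur at less substituted carbon path, and O6-H6 and C1-H6 are about equally far along at the transition state of the sulfur at more substituted carbon path. One more side-by-side view takes in all three changing bonds and the atoms O6 and H6. Here the two paths are about the same in the mean share of their change in bond order that the three forming and breaking bonds have made, the charge on O6, the charge on H6 and the synchronicity, all at the transition state. Now look back at the carbon that takes H6 on each path, and at the carbon that takes S7: those charges stay on the board beside each other.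

There is a second reading of the two barriers, and it goes on the board beside the gap: the barrier in electronic energy above the separated molecules at B3LYP-D3(BJ)/def2-SVP in the gas phase on the sulfur at less substituted carbon path, 10.8 kcal/mol, is higher than that on the sulfur at more substituted carbon path, 7.7 kcal/mol.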